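`C=C(OCC)/[CH:2]=[CH:9]\[CH:6]=[CH:5]/[CH3:8]`

How high is the barrier for carrying H8 from C8 to C2, level by level?

The reaction as drawn is `C=C(OCC)/[CH:2]=[CH:9]\[CH:6]=[CH:5]/[CH3:8]>>C=C(OCC)[CH2:2]/[CH:9]=[CH:6]\[CH:5]=[CH2:8]`. C8 is the methyl carbon at one end of the chain and carries H8, and its neighbour C5 is doubly bonded to C6. At the other end of the chain, C2 is doubly bonded to C9 and bears the ethoxyvinyl group, whose attached carbon holds the ethoxy oxygen and a terminal methylene. The bond H8-C2 forms and the bond H8-C8 breaks. Along the chain, C8-C5 rises to a double bond, C5-C6 drops to a single bond, C6-C9 rises to a double bond and C9-C2 drops to a single bond. C2 ends up as a methylene carbon between the ethoxyvinyl group and C9, and C8 as a terminal methylene.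

As drawn, from left to right, this step is a [1,5]-sigmatropic hydrogen shift.

The saddle point and the minima on both sides were optimised at B3LYP-D3(BJ)/def2-SVP in gas phase, and each further level below is a single point on those structures. What energy does the saddle point lie at, what separates the two ends of the step, and how far do these numbers shift from one level to the next?

Energies are given in electronic energy at B3LYP-D3(BJ)/def2-SVP in the gas phase and a barrier is counted from the reactant at its lowest located minimum, unless something else is named. For this step the calculation gives a barrier that comes to 40.1 kcal/mol in electronic energy above the reactant at its lowest located minimum at B3LYP-D3(BJ)/def2-SVP in the gas phase. The two ends of the step are separated by a 4.9 kcal/mol reaction energy in electronic energy between the reactant and the product, each at its lowest located minimum at B3LYP-D3(BJ)/def2-SVP in the gas phase.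

What does the dispersion term do to that barrier? At B3LYP-D3(BJ)/def2-SVP, in electronic energy, the D3(BJ) dispersion term lowers the barrier, counted from the reactant at its lowest located minimum, by 3.6 kcal/mol.

With that term taken out, the same geometries carry a barrier that comes to 43.7 kcal/mol in electronic energy above the reactant at its lowest located minimum at B3LYP/def2-SVP//B3LYP-D3(BJ)/def2-SVP in the gas phase. The two ends of the step are then separated by a 5.8 kcal/mol reaction energy in electronic energy between the reactant and the product, each at its lowest located minimum at B3LYP/def2-SVP//B3LYP-D3(BJ)/def2-SVP in the gas phase.

Now the basis set changes as well, and the saddle point stands at a barrier that comes to 44.7 kcal/mol in electronic energy above the reactant at its lowest located minimum at B3LYP/6-31G(d)//B3LYP-D3(BJ)/def2-SVP in the gas phase. The two ends of the step show a 6.0 kcal/mol reaction energy in electronic energy between the reactant and the product, each at its lowest located minimum at B3LYP/6-31G(d)//B3LYP-D3(BJ)/def2-SVP in the gas phase. Set against B3LYP-D3(BJ)/def2-SVP, B3LYP/6-31G(d)//B3LYP-D3(BJ)/def2-SVP raises the barrier, counted from the reactant at its lowest located minimum, by 4.6 kcal/mol; both barriers are in electronic energy in the gas phase.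

The remaining level changes both the hybrid method and the basis set, and on those geometries it yields a barrier that comes to 38.6 kcal/mol in electronic energy above the reactant at its lowest located minimum at PBE0-D3(BJ)/def2-TZVP//B3LYP-D3(BJ)/def2-SVP in the gas phase. Between the two ends it places a 4.4 kcal/mol reaction energy in electronic energy between the reactant and the product, each at its lowest located minimum at PBE0-D3(BJ)/def2-TZVP//B3LYP-D3(BJ)/def2-SVP in the gas phase. Set against B3LYP-D3(BJ)/def2-SVP, PBE0-D3(BJ)/def2-TZVP//B3LYP-D3(BJ)/def2-SVP lowers the barrier, counted from the reactant at its lowest located minimum, by 1.5 kcal/mol; both barriers are in electronic energy in the gas phase.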